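Which groups sit on or next to the reacting atoms? The reaction as drawn is `C[B:9](C)[CH2:1]/[CH:5]=[CH:4]/c1ccc(F)cc1>>C[B:9](C)[C@H:4](c1ccc(F)cc1)[CH:5]=[CH2:1]`. As drawn, from left to right, this step is a 1,3-borotropic shift of an allylboron compound.

In the reactant, boron B9 carries three carbon substituents: two methyl groups and the methylene carbon C1. No atom bears a formal charge. C1 has two hydrogens and one further neighbour, C5. C5 has one hydrogen and is doubly bonded to C4, and the chain across that double bond is drawn trans. C4 has one hydrogen and a para-fluorophenyl group, a six-membered carbon ring with its fluorine on the ring carbon opposite the point of attachment.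

Which atoms take part, and which groups stay as they are? The chain B9, C1, C5, C4 holds every bond that changes. The two methyl groups stay on B9 through the whole step, and the para-fluorophenyl group stays on C4. The fluorine is bonded to no reacting atom.

Which bonds change, and between which atoms? The bond B9-C1 breaks, and B9-C4 forms. C5-C4 drops to a single bond, and C1-C5 rises to a double bond.

What is new in the product? C4 is now a saturated carbon with four different substituents: hydrogen, the para-fluorophenyl group, B9 and C5. The structure is drawn with one configuration at that centre. C1 is now the methylene end of a terminal vinyl group and has no bond to boron. Boron again has three carbon substituents, with C4 in the place of C1.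

Gas phase, electronic energies, barriers from the reactant at its lowest located minimum; the geometries come from B3LYP-D3(BJ)/def2-SVP. This step's barrier reads 18.8 kcal/mol at B3LYP/def2-SVP and 16.4 kcal/mol at B3LYP-D3(BJ)/def2-SVP, a move by -2.4 kcal/mol. Its class, 131 steps computed alike, has a median of -2.2 kcal/mol for that change, with eight of ten from -3.0 kcal/mol to -1.4 kcal/mol: this step lies inside that span. The barrier at B3LYP/def2-SVP with the class's median added came within 0.8 kcal/mol of the barrier at B3LYP-D3(BJ)/def2-SVP in eight of ten or more of these steps: allow for as much on a next step of the class. For this step the sum is 16.6 kcal/mol and the barrier at B3LYP-D3(BJ)/def2-SVP 16.4 kcal/mol: 0.2 kcal/mol apart, within the allowance; without the median added the miss is 2.4 kcal/mol; this step is itself among the 131 steps counted.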